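What could the forecaster see? The structures, the bonds that change, the level, the medium and what was asked. What could it not see? Any number of the calculation. I start where it started, with the drawing. The reaction as drawn is `CC[C:3]#[N+:5][CH2-:1].C=CC[CH:2]=[CH2:9]>>C=CC[C@@H:2]1[CH2:1][N:5]=[C:3](CC)[CH2:9]1`. As drawn, from left to right, this step is a 1,3-dipolar cycloaddition of a nitrile ylide to an alkene. Partner A is `[CH2-:1][N+:5]#[C:3]CC`, which bears C1, C3 and N5, and partner B is `C=CC[CH:2]=[CH2:9]`, which bears C2 and C9.

I walk along partner A. An ethyl group sits on C3. C3 is triply bonded to N5, and N5 is bonded to C1. N5 carries the formal plus charge. C1 carries the formal minus charge.

Now partner B. C2 and C9 share the double bond that reacts. C9 is the terminal methylene end. C2 bears the allyl group, whose own double bond stays untouched in the product.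

Now the bonds. C3-C9 forms. C1-C2 forms. C9-C2 drops to a single bond. C3-N5 drops from a triple to a double bond. The product holds a five-membered ring with one nitrogen in it, and that ring keeps a carbon-nitrogen double bond. That much I can commit to from the drawing alone.

Next I retell the forecast, and I keep to its reasoning. The forecaster pictured partner A as a high-lying, electron-rich dipole. It expected the distortion of partner A to cost little. It reasoned that the filled orbital of partner A and the empty orbital of partner B would govern the interaction. It judged partner B a weak acceptor. From these points it guessed a figure for the barrier above the complex of the two partners.

Then the two forming bonds. The forecaster thought C1 would carry the largest orbital coefficient of the dipole, which is probably a mistake, as the highest filled orbital of such a nitrile ylide is usually largest on the nitrile carbon, here C3. It reasoned that the allyl group on C2 would resist the approach of C1. It expected the unsubstituted terminal carbon C9 to offer less resistance to C3. It concluded that C3-C9 would be the shorter forming bond at the transition state and that C1-C2 would be the longer one.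

Then the place on the path. The forecaster reasoned that both forming bonds should still be long at the transition state. It expected C9-C2 to be stretched only slightly there. It also expected a strongly exothermic step. The forecaster concluded that the transition state would lie early on the path.

That is the whole forecast. I turn to the calculation. Unless the sentence names something else, read every energy as electronic energy at ωB97M-V/def2-TZVP on geometries from B3LYP-D3(BJ)/def2-SVP in the gas phase and every barrier as measured from the complex of the two partners.

I take the height of the climb. The calculation gives a barrier that comes to 10.0 kcal/mol in electronic energy above the complex of the two partners at ωB97M-V/def2-TZVP//B3LYP-D3(BJ)/def2-SVP in the gas phase. The blind forecast of 10.0 kcal/mol for the barrier in electronic energy above the complex of the two partners at ωB97M-V/def2-TZVP//B3LYP-D3(BJ)/def2-SVP in the gas phase was exactly right, which counts as a hit.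

I commit to that and look at the far side of the saddle point. The step as a whole comes to a reaction energy that comes to -74.9 kcal/mol in electronic energy between the minima at the two ends of the path at ωB97M-V/def2-TZVP//B3LYP-D3(BJ)/def2-SVP in the gas phase.

Now the geometry of the saddle point, one forming bond at a time. The optimised structure has C3-C9 at 2.42 Å at the transition state. The forecast of 2.20 Å for C3-C9 was 0.22 Å too short. The second forming bond stands as C1-C2 at 2.52 Å. The forecast of 2.45 Å for C1-C2 was 0.07 Å too short, which counts as a hit. C3-C9 at the transition state, 2.42 Å, is shorter than C1-C2, 2.52 Å. The ring closes with C3-C9 at 1.52 Å at the product end of the path and C1-C2 at 1.55 Å.

Lengths are one gauge. I want a second one for the same atoms. The charges are IAO charges and the bond orders are of Wiberg's kind, in the IAO basis, at B3LYP-D3(BJ)/def2-SVP. The computed saddle point has C3-C9 with a bond order of 0.24 at the transition state and C1-C2 with a bond order of 0.23. Two bonds of the partners belong here as well, and the same structure has C9-C2 with a bond order of 1.70 and C1-N5 with a bond order of 1.44.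

How far have the new bonds come? C3-C9 has made 24% of its change in bond order. C1-C2 has made 23% of its change in bond order. At the transition state, C3-C9 and C1-C2 are about equally far along. On average the two forming bonds stand at 24% of their change in bond order at the transition state. Along the path the bonds change in one stage. As for the place of the saddle point on the path, the blind forecast that the transition state would be early holds: this is an early transition state.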